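What would somebody think on seeing `[H]/[N:7]=[CH:1]/O` next to `C[N:6](C)[C:4](=O)O`, with `C[N:6](C)[NH:7][CH:1](O)[C:4](=O)O` as the product? The forecaster thought of an insertion: the carbon-nitrogen double bond of the first molecule should slip into the bond between the dimethylamino nitrogen and the carboxyl carbon of the second. As drawn, C4-C1 forms, N6-N7 forms, and N6-C4 breaks. The reacting atoms make a ring of four atoms at the transition state.

How high should the barrier be? The forecaster reasoned that the polarity of the partners was mismatched. It reasoned that N7 and N6 both carry lone pairs that would repel each other, and that C1 and C4 would both be electrophilic carbons. The forecaster argued that the bond to be broken was a strengthened one and that the nitrogen-nitrogen bond to be made would be weak. From a four-membered arrangement without a helpful interaction it expected a very high barrier.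

How far apart should the atoms be? The forecaster pictured the dimethylamino fragment being handed from C4 to N7, and it expected the breaking bond to be largely broken at the saddle point. The new nitrogen-nitrogen bond should, in the forecaster's view, be partly made and clearly longer than a single bond of that kind. The forecaster judged that the product would lie above the reactants, and it expected a late transition state for that reason.

What has to be known before any number is read is whose number it is.

The energies are electronic energies at B3LYP-D3/TZVP in the gas phase, each side as the set optimised it, each molecule on its own: the energies and the saddle point come from the RGD1 data set, which assigned the saddle point to this reaction with a trained classifier and reports no path followed from it at a DFT level. Ours are the bond orders (Wiberg, IAO basis) and the IAO charges, at B3LYP-D3(BJ)/def2-SVP on the set's geometries.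

The nitrogen-nitrogen distance is the question to begin with. The optimised saddle point has N6-N7 measuring 2.02 Å at the transition state. On that distance, the forecast of 1.95 Å for N6-N7 came out 0.07 Å too short, which counts as a hit. What of the bond that has to go? In the same structure one finds N6-C4 measuring 1.58 Å. The forecast of 2.10 Å for N6-C4 came out 0.52 Å too long. The third distance in the ring is the carbon-carbon one, with C4-C1 measuring 1.82 Å.

Lengths alone do not say how much bonding there is, and the bond orders have to be asked. The saddle point shows a bond order of 0.80 for N6-C4 and a bond order of 0.52 for C4-C1. Between the two new bonds, the bond order of N6-N7 at the transition state, 0.45, is smaller than that of C4-C1, 0.52. The fourth side of the ring is the former double bond, for which the analysis gives a bond order of 1.29 for C1-N7 at the transition state.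

How much of each change do these values represent? Bond by bond: C4-C1 has made 58% of its change in bond order, and N6-C4 has made 33% of its change in bond order. For the nitrogen-nitrogen bond, N6-N7 has made 45% of its change in bond order. Over the set, the three forming and breaking bonds have made 46% of their change in bond order on average. Where does that place the saddle point? The blind forecast that the transition state would be late does not hold: the saddle point is central.

Only the energies remain. The product side stands at a 22.4 kcal/mol reaction energy. For the way back the calculation has a reverse barrier of 57.9 kcal/mol above the product. In the forward direction comes a barrier above the separate reactants that comes to 80.3 kcal/mol. As to this height, the blind forecast of 90.0 kcal/mol for the barrier came out 9.7 kcal/mol too high.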